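The forecaster could see the drawing and nothing behind it: `CCOC(=O)[C:3]1=[CH:2][CH2:5][S:4][CH:8]=[CH:6]1>>CCOC(=O)/[C:3]([CH:2]=[CH2:5])=[CH:6]/[CH:8]=[S:4]`. It also knew the bonds that change, the level and the medium, but it had no number of the calculation. The step drawn here, read from left to right, is a six-electron ring opening of a 2H-thiopyran, in which the bond from sulfur to the saturated ring carbon breaks, to an open-chain thiocarbonyl compound with a cis middle double bond.

What does the drawing hold? The ring has six atoms. Walk around it from the saturated carbon: C5 is bonded to C2, C2 is double-bonded to C3, C3 is single-bonded to C6, C6 is double-bonded to C8, C8 is single-bonded to S4, and S4 closes the ring back to C5. C5 carries two hydrogens, while C2, C6 and C8 carry one each. C3 carries the ethyl ester group.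

Which bonds have to change on the way to the open chain? S4-C5 breaks. C5-C2 rises to a double bond, and C2-C3 drops to a single bond. C3-C6 rises to a double bond, and C6-C8 drops to a single bond. S4-C8 rises to a double bond. The drawn chain ends in a methylene group at C5 and in a sulfur doubly bonded to C8, and the ester group stays on C3.

What did the forecaster make of this? The forecaster pictured a cyclic, delocalized transition state. The ester group should conjugate with the new diene, and it should lower the barrier a little. The new thiocarbonyl should be a weak double bond. Sulfur should be poor at the overlap needed in a cyclic transition state. The forecaster argued that the soft S4-C5 bond would have to stretch a great deal. The forecaster judged the open chain to be less stable than the ring. The forecaster concluded that the transition state would resemble the open product and lie late on the path. The barrier should come out above those of analogous oxygen ring openings. It guessed a height for the barrier and a length for S4-C5 at the transition state.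

The calculation now takes up the same matters in turn, beginning with the height of the climb. Unless something else is named, an energy here is an electronic energy at ωB97M-V/def2-TZVP on geometries from B3LYP-D3(BJ)/def2-SVP in the gas phase and a barrier is counted from the minimum at the reactant end of the path. The path has a single stage, and its saddle point has a single imaginary frequency of 225i cm-1.

Does the surrounding medium touch the climb? At B3LYP-D3(BJ)/def2-SVP, in electronic energy, a conductor-like polarizable continuum model of toluene in place of the gas phase moves the barrier, counted from the reactant at its lowest located minimum, by 0.2 kcal/mol: the two values count as about the same. At B3LYP-D3(BJ)/def2-SVP, in electronic energy, a conductor-like polarizable continuum model of acetonitrile in place of the gas phase moves the barrier, counted from the reactant at its lowest located minimum, by 0.5 kcal/mol: the two values count as about the same.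

How high is the barrier across the methods? With the saddle point and the minima on both sides kept as optimised at B3LYP-D3(BJ)/def2-SVP, the barrier in electronic energy above the minimum at the reactant end of the path in the gas phase comes to 25.3 kcal/mol at B3LYP-D3(BJ)/def2-SVP, 25.9 kcal/mol at B3LYP-D3(BJ)/def2-TZVP, 31.4 kcal/mol at M06-2X/6-31G(d), 32.2 kcal/mol at M06-2X/def2-TZVP and 33.3 kcal/mol at ωB97M-V/def2-TZVP. The blind forecast of 33.0 kcal/mol for the barrier in electronic energy above the minimum at the reactant end of the path at ωB97M-V/def2-TZVP//B3LYP-D3(BJ)/def2-SVP in the gas phase turned out 0.3 kcal/mol too low, which counts as a hit.

What does the open chain cost against the ring? The calculation arrives at a reaction energy of 28.7 kcal/mol at ωB97M-V/def2-TZVP//B3LYP-D3(BJ)/def2-SVP in the gas phase, in electronic energy, between the minima at the two ends of the path.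

How long is the breaking bond at the saddle point? The optimised structures have S4-C5 at 1.83 Å at the reactant end of the path and S4-C5 at 2.64 Å at the transition state. The forecast of 2.35 Å for S4-C5 turned out 0.29 Å too short.

What happens to the two atoms of that bond? Charges are IAO charges and bond orders are Wiberg bond orders in the IAO basis, at B3LYP-D3(BJ)/def2-SVP. S4 carries 0.18 e on S4 at the reactant end of the path, and then 0.00 e on S4 at the transition state. C5 carries -0.32 e on C5 at the reactant end of the path, and then -0.21 e on C5 at the transition state.

Where on the path does the saddle point stand? Along the chain the computed structure has an S4-C8 bond order of 1.61, a C5-C2 bond order of 1.60 and a C3-C6 bond order of 1.44. Beside these stand a C2-C3 bond order of 1.27 and a C6-C8 bond order of 1.33. The opening ring shows an S4-C5 bond order of 0.29. S4-C5 has made 77% of its change in bond order. The blind forecast that the transition state would be late holds: the saddle point is late.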